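I begin with the drawing: `CC(C)=C1C[C@]2([OH:3])[C@@H](C)CC[C@@H]2[C@@](C)(O)CC1=O.CC(C)[C:2](=O)[n+:5]1ccc(N2CCCC2)cc1.CC(C)C(=O)[O-:4]>>CC(C)=C1C[C@]2([O:3][C:2](=O)C(C)C)[C@@H](C)CC[C@@H]2[C@@](C)(O)CC1=O.CC(C)C(=O)[OH:4].c1c[n:5]ccc1N1CCCC1`

O3 is a hydroxyl oxygen, and it carries H3. Its ring carbon bears no hydrogen. That carbon is shared by two rings, and a ring carbon with a methyl group stands next to it. C2 is a carbonyl carbon. It bears an isopropyl group and N5. N5 is the positively charged ring nitrogen, and a pyrrolidine ring stands across the ring from it. O4 belongs to the isobutyrate, which carries the negative charge as drawn.

I list the changes in the bonds. O3-C2 forms. H3-O4 forms. C2-N5 breaks. O3-H3 breaks. In kind, the step is an acyl transfer from an acyl pyridinium ion to an alcohol, with a carboxylate taking the proton.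

The forecaster was shown the drawings, the bonds that change, the method and the questions, and no number. I take the barrier up with its reasoning. The forecaster reasoned that the reactants would lie as a tight ion pair. It reasoned that part of the carboxylate's basicity would be spent there. The forecaster thought that reaching the transition state would require moving charge. It expected the hindered oxygen and the branched isopropyl group to raise the barrier. It expected the pyrrolidino group to make the acyl pyridinium less electrophilic. That effect should also raise the barrier somewhat. Against this, it expected general base assistance to be very effective. The forecaster thought the neutralisation of charges would give a strong driving force. It expected the charges to remain close together in the gas phase.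

Now the proton. The forecaster reasoned that a neutral alcohol would be a much weaker acid than a carboxylic acid in the gas phase. It expected transfer to become favourable only once O3 was bonding to C2. The forecaster pictured O3 as strongly acidic at the transition state. It expected the proton past the midpoint and nearer O4.

I turn to the calculation. The optimised structure shows lengths of 1.86 Å for O3-C2 and 1.17 Å for H3-O4 and 1.53 Å for C2-N5 and 1.26 Å for O3-H3 in the transition structure. For the oxygen that takes the proton, the guess of 1.13 Å for H3-O4 is 0.04 Å shorter than the calculated value. The forecast of 1.30 Å for O3-H3 is 0.04 Å longer than the calculated value. For comparison I set down C2-N5 at 1.47 Å at the path's reactant end and O3-H3 at 1.00 Å in the path's first minimum. I also note O3-C2 of length 1.34 Å at the path's product end and H3-O4 at 0.98 Å at the end of the path.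

Bond orders are Wiberg's, from GFN2-xTB. How far has each bond changed? Around C2 I find an O3-C2 bond order of 0.41 in the transition state and a C2-N5 bond order of 0.82. Around H3 I find an H3-O4 bond order of 0.48 and an O3-H3 bond order of 0.34.

Next I need the energy. Both energies and geometries were computed with OrbMol v2 (a neural network potential). The potential was built to copy ωB97M-V with def2-TZVPD. Each electronic energy carries a correction from a small network taught on like steps at the potential's target DFT level. Gas-phase electronic energy is meant, counted from the minimum at the start of the path; at the start of the path the molecules form a single complex. How high is the step? I get a barrier of 11.9 kcal/mol. The blind forecast of 14.0 kcal/mol for the barrier lies 2.1 kcal/mol over the calculated value. Where does the step finish? I arrive at a reaction energy that comes to -8.7 kcal/mol between the minima at either end, where the products stay together as one complex. The barrier is counted from a single conformer and arrangement of the partners, and a lower one may exist. The electronic energies hold no zero-point energy, and a hydrogen moves in this step. The drawing leaves out a hydrogen bond from a hydroxyl hydrogen that stays on its atom to a carbonyl oxygen (one bond from C2), present at the transition state and at the end. The drawing leaves out a hydrogen bond from a hydroxyl hydrogen of the substrate that stays on its atom to O3, present at the start. The path ends with the pyridine off the carbon, and a shallow adduct in between cannot be ruled out at the reference level.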